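Student: In `[H]/N=[CH:1]/C.C=[C:3](C)[NH2:2]>>[H]/N=[C:1](/C)[C:3](=C)C.[NH3:2]`, how high is the barrier for forming C3-C1 and N2-H1 and breaking C1-H1 and C3-N2, and what margin belongs on a further step of this kind?

Tutor: The bonds that change in this step: a carbon-carbon bond forms, a hydrogen-nitrogen bond forms, a carbon-hydrogen bond breaks and a carbon-nitrogen bond breaks; the members of its class, steps that start from two molecules, drawn from a public data set and recomputed here, share this pattern. Membership goes by the changing bonds and by which of them share an atom, not by what else the molecules bear; the largest member has 10 non-hydrogen atoms. Take the imine `[H]/N=[CH:1]/C`. Its C1 carries a methyl group, the hydrogen H1 and a double bond to a nitrogen that bears its own hydrogen. The partner is the enamine `C=[C:3](C)[NH2:2]`. Its C3 carries a methyl group, a methylene end joined by a double bond, and the amino nitrogen N2 by a single bond. The carbon-carbon bond joins these two carbons, C1 of the imine and C3 of the enamine. H1 is bonded to C1 on the left of the drawing and to N2 on the right. At the saddle point the reacting atoms C1, H1, N2 and C3 form a ring of four atoms. New in the product `[H]/N=[C:1](/C)[C:3](=C)C` is the link between the two carbons: C1 now bears C3 where it bore H1, and C3 bears C1 where it bore N2. The second product is ammonia, `[NH3:2]`, with H1 among the three hydrogens on N2.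

The two barriers are taken from the separated molecules; one level serves throughout, B3LYP-D3(BJ)/def2-SVP, for geometries and harmonic frequencies too; free energies are for ideal gases at 1 atm each, 298.15 K; in this class two molecules meet at the saddle point. To reach a free energy of activation the electronic barrier is corrected for zero-point energy, for thermal enthalpy and, through minus the temperature times its change, for entropy. +10.3 kcal/mol: that is the correction of this step, whose barrier is 75.4 kcal/mol in electronic energy and 85.7 kcal/mol in free energy. Taken alone the entropy term amounts to +11.6 kcal/mol; joining two freely moving molecules into one unit at the saddle point trades translation and rotation for vibration. In the 130 steps counted for this class the median correction is +9.7 kcal/mol, four in five from +8.3 kcal/mol to +11.2 kcal/mol; this step's correction lies inside that range. The rule to carry over: electronic barrier plus 9.7 kcal/mol gives the barrier in free energy, within 1.5 kcal/mol for at least four in five counted steps. The rule's answer for this step is 85.1 kcal/mol, the calculated barrier 85.7 kcal/mol; they part by 0.6 kcal/mol: inside the margin.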